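The question: when `C#[N+][NH-]` meets `C#CCc1ncco1`, which of the two possible orientations of addition has the lower barrier, and what can be said about the two transition states?

Start with the atoms as drawn. In the three-atom chain `[CH:2]#[N+:3][NH-:8]`, C2 carries one hydrogen and is triply bonded to N3, which bears the formal positive charge; N8, at the other end, carries one hydrogen and the formal negative charge. In the alkyne `c1coc(C[C:1]#[CH:6])n1`, C6 is the bare terminal carbon with its one hydrogen, and C1 carries a methylene group. That methylene group links the triple bond to the oxazole ring, at the ring carbon between nitrogen and oxygen. The oxazole ring stays outside the reacting atoms: none of its atoms carries a label in the drawn reaction.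

The chain has two ends and the triple bond has two ends, so two pairings exist. The path named substituted carbon at nitrogen, `[CH:2]#[N+:3][NH-:8].c1coc(C[C:1]#[CH:6])n1>>c1coc(C[c:1]2[nH:8][n:3][cH:2][cH:6]2)n1`, forms C2-C6 and N8-C1; the methylene group stands on C1 of the new ring, next to N8. The path named substituted carbon at carbon, `[CH:2]#[N+:3][NH-:8].c1coc(C[C:1]#[CH:6])n1>>c1coc(C[c:1]2[cH:2][n:3][nH:8][cH:6]2)n1`, forms C2-C1 and N8-C6; here C1 lies between C2 and C6 in the new ring. Each product holds a ring of five atoms: C1, C2, N3, N8 and C6.

The forecaster reasoned that the saturated methylene spacer would make the oxazolylmethyl group behave like a weakly donating alkyl group. It reasoned that C6 would carry the larger coefficient in the empty orbital of the alkyne and that C1 would be the poorer site for a new bond. The forecaster thought that C2 would be the more nucleophilic end of the chain and that N8 would suit C1 through its electronegativity. The forecaster expected that C2 would pair with C6 and N8 with C1, and that this substituted carbon at nitrogen path would have the lower barrier. The forecaster judged that the weak polarization by the group would fix the size of the gap between the two barriers.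

Energies are given in electronic energy at ωB97M-V/def2-TZVP//B3LYP-D3(BJ)/def2-SVP in the gas phase and a barrier is counted from the separated molecules, unless something else is named. On the order of the two barriers, the blind forecast that the substituted carbon at nitrogen path would have the lower barrier holds: the barrier in electronic energy above the separated molecules at ωB97M-V/def2-TZVP//B3LYP-D3(BJ)/def2-SVP in the gas phase on the substituted carbon at carbon path, 8.2 kcal/mol, is higher than that on the substituted carbon at nitrogen path, 7.0 kcal/mol. The blind forecast of 2.0 kcal/mol for the gap by which the substituted carbon at nitrogen path would lie below the other, both barriers taken in electronic energy above the separated molecules at ωB97M-V/def2-TZVP//B3LYP-D3(BJ)/def2-SVP in the gas phase, came out 0.8 kcal/mol too large, which counts as a hit.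

Each transition state can now be followed in turn. The bond orders are of Wiberg's kind, in the IAO basis and the charges are IAO charges, at B3LYP-D3(BJ)/def2-SVP. Take the pairing of C2 with C6 and of N8 with C1. At the transition state of the substituted carbon at nitrogen path, C2-C6 and N8-C1 are about equally far along. Then comes the pairing of C2 with C1 and of N8 with C6: C2-C1 and N8-C6 are about equally far along at the transition state of the substituted carbon at carbon path. For the place of the saddle points along the reaction, the transition state is early in both paths.

The substituted carbon at nitrogen path is favoured over the substituted carbon at carbon path, of the paths computed. In numbers, the barrier in electronic energy above the separated molecules at ωB97M-V/def2-TZVP//B3LYP-D3(BJ)/def2-SVP in the gas phase of the substituted carbon at nitrogen path lies 1.2 kcal/mol below that of the substituted carbon at carbon path.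

Next, the two saddle points side by side: the two paths are about the same in the mean share of their change in bond order that the two forming bonds have made, the charge on N8 and the synchronicity, all at the transition state. The three carbons that take part in the new bonds can be compared atom by atom. The calculation places on them C2 with a charge of -0.16 e at the transition state of the substituted carbon at nitrogen path, C6 with a charge of -0.23 e and C1 with a charge of -0.05 e. The other path shows C2 with a charge of -0.14 e at the transition state of the substituted carbon at carbon path, C6 with a charge of -0.21 e and C1 with a charge of -0.06 e.

For the whole reaction, the reaction energy in electronic energy between the separate, relaxed molecules of the two sides at ωB97M-V/def2-TZVP//B3LYP-D3(BJ)/def2-SVP in the gas phase on the substituted carbon at nitrogen path, -114.8 kcal/mol, is lower than that on the substituted carbon at carbon path, -111.5 kcal/mol. The pair of barriers can be set side by side once more, and here the barrier in electronic energy above the separated molecules at B3LYP-D3(BJ)/def2-SVP in the gas phase on the substituted carbon at carbon path, 5.1 kcal/mol, is higher than that on the substituted carbon at nitrogen path, 2.1 kcal/mol.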